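`C[C:4]1(C)[CH:3]=[CH:2][C:9](c2cccnc2)=[CH:5][S:1]1>>C[C:4](C)=[CH:3]/[CH:2]=[C:9](/c1cccnc1)[CH:5]=[S:1]`

`CC[C:9]1=[CH:5][S:1][C:4](C)(C)[CH:3]=[CH:2]1>>CC/[C:9]([CH:5]=[S:1])=[CH:2]/[CH:3]=[C:4](C)C`

Taken from left to right as drawn, the one reaction is a six-electron ring opening of a 2H-thiopyran, in which the bond from sulfur to the saturated ring carbon breaks, to an open-chain thiocarbonyl compound with a cis middle double bond and so is the other.

The single change between the two structures is the group on C9: a 3-pyridyl ring in the 3-pyridyl member, an ethyl group in the ethyl member. The left-hand side of each reaction is a six-membered ring that contains one sulfur atom. This ring has two double bonds, C3-C2 and C9-C5, and S1 is joined by single bonds to C5 and to C4, the saturated ring carbon with its two methyl groups. The right-hand side is an open chain with S1 at one end and C4, still bearing the methyl groups, at the other. S1-C4 breaks, and no bond forms between atoms that are unbonded on the left-hand side. C3-C2 and C9-C5 each drop to a single bond. S1-C5, C4-C3 and C2-C9 each rise to a double bond. On the left-hand side, the group therefore sits on a carbon of the C9-C5 double bond; on the right-hand side, it sits on a carbon of the C2-C9 double bond, next to the thiocarbonyl carbon C5. Neither end of S1-C4 carries the group: C5 stands between C9 and S1, and C2 and C3 stand between C9 and C4.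

The reaction energies compared are electronic ones, for the gas phase; a difference of 1.0 kcal/mol or less is too close to call; above that, the lower reaction energy is the more negative or less positive one; right-hand side less left-hand side, taken between the reactant and the product, each at its lowest located minimum: that is either member's reaction energy; reactants and products keep the structures optimised at B3LYP-D3(BJ)/def2-SVP, at whichever level their energy is computed. At B3LYP-D3(BJ)/def2-SVP, 12.7 kcal/mol is computed as the reaction energy of the 3-pyridyl member, 10.5 kcal/mol as that of the ethyl member; the two differ by 2.2 kcal/mol, with the ethyl member the lower. At B3LYP-D3(BJ)/def2-TZVP the 3-pyridyl member shows a reaction energy of 12.2 kcal/mol, the ethyl member one of 10.3 kcal/mol: a difference of 1.9 kcal/mol, and the ethyl member lies lower. The difference, the ethyl member's reaction energy less the 3-pyridyl member's, is what a formal exchange would cost or give: the ethyl member's reaction forwards together with the 3-pyridyl member's backwards. The 3-pyridyl member's reaction energy shifts by -0.5 kcal/mol between B3LYP-D3(BJ)/def2-SVP and B3LYP-D3(BJ)/def2-TZVP; the ethyl member's shifts by -0.2 kcal/mol; with its sign, the difference is -2.2 kcal/mol before and -1.9 kcal/mol after the change, 0.3 kcal/mol apart. In this class, where 263 pairs of 242 reactions are counted, signs aside, the median is 0.6 kcal/mol for a reaction energy's shift and 0.4 kcal/mol for a difference's change, and 0.7 kcal/mol bounds the change in eight pairs out of ten; of 222 pairs with a lower member at B3LYP-D3(BJ)/def2-SVP, that member is still the lower at B3LYP-D3(BJ)/def2-TZVP in 216, the other one in none, and the call is too close in 6; this pair was itself counted. If a further pair from the class is to be judged, take the difference at B3LYP-D3(BJ)/def2-TZVP to be its value at B3LYP-D3(BJ)/def2-SVP: within 0.7 kcal/mol of that value eight times out of ten; the ranking is kept in 216 of 222 ranked pairs; for a single reaction energy the median shift is 0.6 kcal/mol, above the difference's 0.4 kcal/mol yet under two times that; the counts compare one setting with the other and give no verdict on either level. This pair: a change of 0.3 kcal/mol in the difference, within the 0.7 kcal/mol that covers eight pairs in ten; and the ethyl member keeps the lower reaction energy from B3LYP-D3(BJ)/def2-SVP to B3LYP-D3(BJ)/def2-TZVP.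

How often such an estimate holds was counted on some computed cases of the class; for further cases it may hold less often.

B3LYP-D3(BJ)/def2-TZVP puts the reaction energies too low: on the same geometries ωB97M-V/def2-TZVP gives +19.0 kcal/mol for the 3-pyridyl member and +17.5 kcal/mol for the ethyl member.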